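As drawn, the two reactions share every reacting atom and differ in one group only. In the methyl member the diene `C[C:6]([CH:7]=[CH2:9])=[CH2:2]` meets the nitroalkene `O=[N+]([O-])[CH:5]=[CH2:3]`; in the trimethylsilyl member the diene is `C[Si](C)(C)[C:6]([CH:7]=[CH2:9])=[CH2:2]`. The varied group sits on C6. C6 itself acquires no new bond, but it is joined to C2, one of the two diene ends. The nitro group stands on C5. The bonds C9-C3 and C2-C5 form, and a six-membered carbocycle results, `C[C:6]1=[CH:7][CH2:9][CH2:3][C@@H:5]([N+](=O)[O-])[CH2:2]1` or `C[Si](C)(C)[C:6]1=[CH:7][CH2:9][CH2:3][C@@H:5]([N+](=O)[O-])[CH2:2]1`. In the drawn structures C7-C6 rises to a double bond, while C9-C7, C6-C2 and C3-C5 each drop to a single bond. The reacting atoms form a ring of six atoms at the transition state, exo in both cases.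

From the structures alone, the forecaster mistakenly reasoned that C6 would become short of electrons as the cycloaddition proceeds; with C9 bonding to the electrophilic C3, that shortage is expected at C7 and C2 instead. On that premise it reasoned that a methyl group on C6 should support such a centre through its carbon-hydrogen bonds. A silyl group attached directly to C6 was thought to be the poorer support. The forecaster argued, again mistakenly, that the size of the silyl group would also make the reactive shape of the diene costlier to reach; a bulky group in this position in fact tends to make that shape easier to reach. The forecaster judged that both effects would stay limited because the group is remote from the forming bonds. It therefore expected the methyl diene to react through the lower barrier, with the silyl diene somewhat above it.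

On conventions, what follows is electronic energy at ωB97M-V/def2-TZVP on geometries from B3LYP-D3(BJ)/def2-SVP in the gas phase wherever nothing else is named, with each barrier counted from the separated molecules. As to which member lies where, the blind forecast that the methyl member would have the lower barrier does not hold: the barrier in electronic energy above the separated molecules at ωB97M-V/def2-TZVP//B3LYP-D3(BJ)/def2-SVP in the gas phase for the trimethylsilyl member, 14.1 kcal/mol, is lower than that for the methyl member, 16.5 kcal/mol. The blind forecast of 1.5 kcal/mol for the gap by which the methyl member would lie below the other, both barriers taken in electronic energy above the separated molecules at ωB97M-V/def2-TZVP//B3LYP-D3(BJ)/def2-SVP in the gas phase, came out 3.9 kcal/mol too large. Stated as a difference between the members, the barrier in electronic energy above the separated molecules at ωB97M-V/def2-TZVP//B3LYP-D3(BJ)/def2-SVP in the gas phase of the trimethylsilyl member lies 2.4 kcal/mol below that of the methyl member.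

The transition states come next, and bond orders are Wiberg bond orders in the IAO basis, at B3LYP-D3(BJ)/def2-SVP. On position along the path, the transition state is early in both members. For the two forming bonds, the two members are about the same in the mean share of their change in bond order that the two forming bonds have made, the share of its change in bond order that C9-C3 has made, the share of its change in bond order that C2-C5 has made and the synchronicity, all at the transition state. Where the step ends is the remaining item: the reaction energy in electronic energy between the separate, relaxed molecules of the two sides at ωB97M-V/def2-TZVP//B3LYP-D3(BJ)/def2-SVP in the gas phase for the methyl member, -51.4 kcal/mol, is higher than that for the trimethylsilyl member, -53.2 kcal/mol. At the level of the geometries themselves, the barrier in electronic energy above the separated molecules at B3LYP-D3(BJ)/def2-SVP in the gas phase for the methyl member, 9.2 kcal/mol, is higher than that for the trimethylsilyl member, 6.8 kcal/mol.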